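Reading the drawing, `n1c([c:9]c(OC[CH:5]=[CH2:2])nc1O)C[C@@](C)(Cc1c(F)cccc1)OC(=O)C>>[c:9]12c(C[C@](OC(=O)C)(Cc3c(cccc3)F)C)nc(nc1OC[CH:5][CH2:2]2)O`, I look at the neighbours of the reacting atoms. C9 is a ring carbon that carries the radical. On one side it has the ring carbon with the allyl ether oxygen, and on the other the ring carbon with the branched side chain that holds the acetate and the fluorophenyl group. C2 is the bare methylene end of the allyl group, and C5 next to it carries the ether methylene. Between the drawings, C2-C9 forms and C2-C5 falls to a single bond, leaving the radical on C5.

The drawing shows a closure of a six-membered ring by an aryl radical onto an allyl group.

The forecaster reasoned that a radical on a ring carbon would be very reactive. It thought the addition to an alkene end would come easily. The penalty was expected to lie in the tether through oxygen. The forecaster reasoned that the tether would have to bend for the alkene end to reach the radical. It also reasoned that so reactive a radical would give an early transition state, and that the forming bond would stay long.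

How far apart are C2 and C9 at the saddle point? The calculation returns C2-C9 of length 2.31 Å in the transition structure, with C2-C5 measuring 1.34 Å in the transition structure. The guess of 2.30 Å for C2-C9 turned out 0.01 Å too short. For the alkene bond, the two outer structures show C2-C5 measuring 1.32 Å at the path's start and C2-C5 at 1.48 Å at the path's product end. The new bond comes to C2-C9 at 1.51 Å at the path's end.

Behind structures and energies stands OrbMol v2, a neural network potential. Gas-phase electronic energy is meant, counted from the minimum on the reactant side.

How high is the climb? This step has a barrier that comes to 8.2 kcal/mol. The blind forecast of 7.5 kcal/mol for the barrier came out 0.7 kcal/mol too low. For the whole step there is a reaction energy that comes to -40.9 kcal/mol from the first minimum to the last. The path was followed from one initial conformer. The potential approximates ωB97M-V/def2-TZVPD.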